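Start with what you can read off the drawing, `C[N:5]1[C:10](=[O:7])[C:8](=[O:1])[CH:9]=[C:3]1c1cccc(Cl)c1>>C/[N:5]=[C:3](\c1cccc(Cl)c1)[CH:9]=[C:8]=[O:1].[C-:10]#[O+:7]`: N5 carries a methyl group, C3 carries a chlorophenyl ring with its chlorine meta to the point of attachment, and C9, next to C3, carries one hydrogen. The step drawn here, read from left to right, is a loss of carbon monoxide from a pyrrole-2,3-dione to an imidoylketene. What is the molecule on the left? It is one neutral compound built around a five-membered ring. Go round that ring and you meet N5, bonded to C10 and to C3; then C10 and C8, two neighbouring carbonyl carbons, with O7 on C10 and O1 on C8; and finally C9, joined to C3 by the ring's one carbon-carbon double bond. And on the right? You have two separate molecules. One is carbon monoxide, made of C10 and O7 alone, with a formal minus charge on C10 and a formal plus charge on O7. The other is the imidoylketene, an open chain that runs from the methyl carbon through N5, C3, C9 and C8 to O1. Which bonds are gone? Two of them: N5-C10 and C10-C8 break, and these are the two bonds that held C10 in the ring. Which bonds are new? No pair of atoms that stood apart on the left is bonded on the right; the new bonds are new in their drawn multiplicity. N5-C3 rises to a double bond, C9-C3 drops to a single bond, and C8-C9 rises to a double bond. C10-O7 is drawn double on the left and triple on the right. In the chain, C8 carries two double bonds, one to C9 and one to O1, and N5 has two neighbours, the methyl carbon and C3. By reaction energy is meant the difference between the separate, relaxed molecules of the two sides; the energies are electronic, in the gas phase; the geometries come from B3LYP-D3(BJ)/def2-SVP and stay the same at both levels. This step's reaction energy is 41.3 kcal/mol at B3LYP-D3(BJ)/def2-SVP and 31.8 kcal/mol at B3LYP-D3(BJ)/def2-TZVP; the shift is -9.5 kcal/mol. Over 226 counted steps of this class, the shift has a median of -9.1 kcal/mol, eight of ten from -9.6 kcal/mol to -8.5 kcal/mol; this step is among those counted and lies inside that span. For a further step in this class, the reaction energy at B3LYP-D3(BJ)/def2-TZVP is estimated as the one at B3LYP-D3(BJ)/def2-SVP less 9.1 kcal/mol, allowing 0.6 kcal/mol (how far the span above reaches from its median); that margin is on the change of level alone. Applied to this step, the rule turns 41.3 kcal/mol into 32.2 kcal/mol (less 9.1 kcal/mol), against 31.8 kcal/mol at B3LYP-D3(BJ)/def2-TZVP; 0.4 kcal/mol apart, inside the margin.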